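Student: For the step `C[C:6](=O)/[C:2](C)=[C:3](/C)[C:1](N)=O>>C[C:6](=O)[C:1](N)=O.C[C:3]#[C:2]C`, how high is the barrier, and how far does that number differ from one level of theory to another?

Tutor: Let us begin with the bonds. C1-C6 has to form, while C1-C3 and C6-C2 have to break, and C3-C2 rises to a triple bond. Look at what those labels stand for in the drawing. C2 and C3 are the two carbons of the double bond, each with a methyl group. C2 also carries the acetyl group, whose carbonyl carbon is C6, and C3 carries the amide group, whose carbonyl carbon is C1. Both carbonyl carbons leave the double bond and end up joined to each other in `C[C:6](=O)[C:1](N)=O`, while C2 and C3 go off with their methyl groups as `C[C:3]#[C:2]C`. At the saddle point the reacting atoms C1, C3, C2 and C6 form a ring of four atoms.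

Now to your question, which is really a few questions. How high does that saddle point lie above the reactant end of the path? How much energy separates the two ends? And what becomes of each figure at other levels? The saddle point and the minima on both sides were optimised at B3LYP-D3(BJ)/def2-SVP, and each other level below is a single point on those structures. The level is B3LYP-D3(BJ)/def2-SVP in the gas phase and the energies are given in electronic energy, unless something else is named; a barrier is counted from the minimum at the reactant end of the path.

With that in place, the calculation gives an 89.2 kcal/mol barrier in electronic energy above the minimum at the reactant end of the path at B3LYP-D3(BJ)/def2-SVP in the gas phase. The step as a whole comes out with a reaction energy of 28.5 kcal/mol in electronic energy between the minima at the two ends of the path at B3LYP-D3(BJ)/def2-SVP in the gas phase.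

Take the other levels one by one. The next level keeps the basis set and leaves off the dispersion term. Its single point yields an 89.1 kcal/mol barrier in electronic energy above the minimum at the reactant end of the path at B3LYP/def2-SVP//B3LYP-D3(BJ)/def2-SVP in the gas phase. The step as a whole now carries a reaction energy of 25.9 kcal/mol in electronic energy between the minima at the two ends of the path at B3LYP/def2-SVP//B3LYP-D3(BJ)/def2-SVP in the gas phase. At B3LYP-D3(BJ)/def2-SVP, in electronic energy, the D3(BJ) dispersion term moves the barrier, counted from the minimum at the reactant end of the path, by 0.1 kcal/mol, which counts as about the same.

The next level has another functional and another basis set. Its single point yields an 89.7 kcal/mol barrier in electronic energy above the minimum at the reactant end of the path at M06-2X/def2-TZVP//B3LYP-D3(BJ)/def2-SVP in the gas phase. The step as a whole now carries a reaction energy of 26.5 kcal/mol in electronic energy between the minima at the two ends of the path at M06-2X/def2-TZVP//B3LYP-D3(BJ)/def2-SVP in the gas phase. Set against B3LYP-D3(BJ)/def2-SVP, M06-2X/def2-TZVP//B3LYP-D3(BJ)/def2-SVP moves the barrier, counted from the minimum at the reactant end of the path, by 0.5 kcal/mol, which counts as about the same, both in electronic energy in the gas phase.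

The last level has the same basis set as that one and a further functional. The single point there brings a 90.8 kcal/mol barrier in electronic energy above the minimum at the reactant end of the path at ωB97M-V/def2-TZVP//B3LYP-D3(BJ)/def2-SVP in the gas phase. Across the step it gives a reaction energy of 28.5 kcal/mol in electronic energy between the minima at the two ends of the path at ωB97M-V/def2-TZVP//B3LYP-D3(BJ)/def2-SVP in the gas phase. Set against B3LYP-D3(BJ)/def2-SVP, ωB97M-V/def2-TZVP//B3LYP-D3(BJ)/def2-SVP raises the barrier, counted from the minimum at the reactant end of the path, by 1.6 kcal/mol, both in electronic energy in the gas phase.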